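Bonds to make and break in `CC(C)[C:2]1=[CH:7][C:6](=O)[C@@H:5]1[Si](C)(C)C>>CC(C)/[C:2]([CH:7]=[C:6]=O)=[CH:5]\[Si](C)(C)C`: C6-C5 breaks, and no bond forms between atoms that were apart. Three other bonds change order: C6-C7 rises to a double bond, C2-C5 rises to a double bond, C7-C2 drops to a single bond.

Reading the left side: a four-membered all-carbon ring, a cyclobutenone. C2 carries the isopropyl group and is double-bonded to C7, which carries one hydrogen. C7 is joined to the carbonyl carbon C6, C6 is joined to C5, and C5 is bonded back to C2. C5 carries the trimethylsilyl group and one hydrogen, and it is the one stereocentre drawn.

The right side is an open chain running from the oxygen through C6, C7 and C2 to C5. Walk the atoms one by one. C6 keeps its oxygen and trades its bond to C5 for a second bond to C7, so it ends with two double bonds in a row: the ketene end. C7 keeps its hydrogen and now has a double bond toward C6 and a single bond toward C2. C2 keeps the isopropyl group and now has its double bond toward C5. C5 gives up the ring bond, keeps silicon and hydrogen, and ends as an alkene carbon, so the stereocentre is gone.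

Each of these carbons has four bonds on both sides, so the drawing balances with one bond cut and three orders changed. The isopropyl and trimethylsilyl groups ride along unchanged. The new double bond is drawn with the trimethylsilyl group on C5 cis to the isopropyl group on C2 and trans to the chain bearing C7.

What does it take to open the ring?

Each number in a solvent rests on single points at the gas-phase geometries, in electronic energy at B3LYP-D3(BJ)/def2-SVP, and is set against the gas phase; the barrier is counted from the minimum at the reactant end of the path; up to 0.5 kcal/mol counts as about the same. In the calculation, opening the ring takes a barrier of 25.9 kcal/mol in the gas phase. Acetonitrile raises the barrier by 1.9 kcal/mol in the conductor-like model and raises it by 2.0 kcal/mol in SMD. Toluene raises the barrier by 1.0 kcal/mol in the conductor-like model and raises it by 1.2 kcal/mol in SMD. Acetonitrile leaves the barrier 0.9 kcal/mol above where toluene leaves it, both in the conductor-like model. The charges are IAO charges. The labelled atoms are the ring carbons C2, C5, C6 and C7 as drawn: at them C6-C5 breaks, C6-C7 rises to a double bond, C2-C5 rises to a double bond, and C7-C2 drops to a single bond. At the transition state the labelled atoms bear 0.20 e more charge, signs aside, than at the reactant end of the path. In every 100 steps computed alike whose labelled atoms bear over 0.10 e more charge, signs aside, at the transition state, acetonitrile in the conductor-like model lowers the barrier in 62, raises it in 17 and leaves it about the same in 21: this step belongs to the 17 with the higher barrier; in SMD acetonitrile raises this step's barrier.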